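`N#CCC1(CC#N)CC(=[S:7])C1.C[C:6](=[O:5])[O:9][OH:2]`

Let me read the drawing. S7 is doubly bonded to a ring carbon. That carbon sits in a four-membered ring. The ring carbon two bonds away carries two cyanomethyl groups. In the other molecule, O2 carries H2 and is joined to O9. O9 sits on C6. C6 also carries O5 as a carbonyl oxygen, and a methyl group. The step as drawn: `N#CCC1(CC#N)CC(=[S:7])C1.C[C:6](=[O:5])[O:9][OH:2]>>N#CCC1(CC#N)CC(=[S:7]=[O:2])C1.C[C:6]([OH:5])=[O:9]`. The step drawn here, read from left to right, is an oxidation of a thiocarbonyl compound at sulfur to a sulfine (a thiocarbonyl oxide) by a peracid.

Now I count bonds. S7-O2 forms. H2-O5 forms. O2-H2 breaks. O2-O9 breaks. That is two forming and two breaking.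

What should happen, going by the structures alone? The forecaster reasoned that the sulfur lone pair would attack O2. It reasoned that O2-O9 would break with that attack and that H2 would be relayed from O2 to O5. The forecaster argued that the acetyl group would make O2 electrophilic. It judged that the transition state would be central. The forecaster thought that O2-O9 would change before H2-O5 because the proton would move only once O2 had gained electron density from sulfur and lost its connection to O9. It expected a single saddle without an intermediate, and it concluded that the path would run in one stage. The forecaster reasoned that sulfur would be a soft, good nucleophile and that the two cyano groups would raise the barrier slightly.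

Now I walk the path from the reactant end. What follows is electronic energy at B3LYP-D3(BJ)/def2-SVP in the gas phase, with each barrier counted from the complex of the two partners, wherever nothing else is named. Bond orders are Wiberg bond orders in the IAO basis. The atoms to watch are S7, O2, O9, H2 and O5. O2 stands in three of the four bonds on my list. Watching S7-O2 and O2-O9, I note that the point at 3% of the stretch of the path in which the bonds change has an electronic energy at B3LYP-D3(BJ)/def2-SVP in the gas phase of 7.5 kcal/mol above the complex of the two partners, with 2.56 Å for S7-O2 (bond order 0.07), 1.79 Å for H2-O5 (0.09), 0.99 Å for O2-H2 (0.75), 1.46 Å for O2-O9 (0.91).

Where does the transition state lie? The transition state lies at 50% of the stretch of the path in which the bonds change. I stay on the same atoms and add H2. There, the point at 50% of the stretch of the path in which the bonds change has an electronic energy at B3LYP-D3(BJ)/def2-SVP in the gas phase of 16.8 kcal/mol above the complex of the two partners, with 2.09 Å for S7-O2 (bond order 0.49), 1.63 Å for H2-O5 (0.15), 1.01 Å for O2-H2 (0.71), 1.86 Å for O2-O9 (0.47).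

Next I fix the height. How high is the saddle? It comes to a 23.8 kcal/mol barrier in electronic energy above the complex of the two partners at ωB97M-V/def2-TZVP//B3LYP-D3(BJ)/def2-SVP in the gas phase. On the path itself, the climb comes out as a 16.8 kcal/mol barrier in electronic energy above the complex of the two partners at B3LYP-D3(BJ)/def2-SVP in the gas phase. The blind forecast of 14.0 kcal/mol for the barrier in electronic energy above the complex of the two partners at B3LYP-D3(BJ)/def2-SVP in the gas phase came out 2.8 kcal/mol too low.

On the place of the saddle, the blind forecast that the transition state would be central does not hold: early or late is judged here by the bond orders: on average the four forming and breaking bonds have come 30% of their way at the transition state (early under 40%, late over 60%), which makes it early; the place on the way, in per cent of the stretch, is a second measure.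

Do the bonds change together or one after the other? The blind forecast that O2-O9 would change before H2-O5 along the path holds: along the path O2-O9 changes before H2-O5. What about the proton on its way from O2 to O5? Along the path H2-O5 and O2-H2 change together. O2-H2 is half changed at 88% of the stretch of the path in which the bonds change.

And the overall form of the path? The blind forecast that the path would run in one stage holds: along the path the bonds change in one stage.

The path goes on beyond the point at 50% of the stretch of the path in which the bonds change: the energy there is still 63.5 kcal/mol above the minimum at the product end of the path. The calculation gives a reaction energy of -46.7 kcal/mol in electronic energy between the minima at the two ends of the path at B3LYP-D3(BJ)/def2-SVP in the gas phase. The def2-SVP basis is too small for the bonds of oxidised sulfur. On the same geometries the more reliable ωB97M-V/def2-TZVP gives this step a reaction energy of -55.8 kcal/mol.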